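In the drawing `C[C:8](=[CH2:7])[CH-:2][N+:6]#[C:5]C(F)F>>C[C:8]1=[CH:2][N:6]=[C:5](C(F)F)[CH2:7]1`, a difluoromethyl group sits on C5 and a methyl group on C8, while C7 is a methylene end with two hydrogens and C2 carries one hydrogen. As drawn, from left to right, this step is a 1,5-electrocyclisation of a C-vinyl nitrile ylide. The reactant `[CH2:7]=[C:8](C)[CH-:2][N+:6]#[C:5]C(F)F` is an open chain: C7 is double-bonded to C8, C8 is joined to C2, C2 bears the formal negative charge, and C2 is joined to N6, which bears the formal positive charge and a triple bond to C5. The product `C[C:8]1=[CH:2][N:6]=[C:5](C(F)F)[CH2:7]1` is a neutral five-membered ring of four carbons and one nitrogen. No bond breaks. The new bond is C5-C7, between the carbon bearing the difluoromethyl group and the methylene end. C8-C7 drops to a single bond. C2-C8 rises to a double bond. The triple bond to nitrogen ends as a double bond.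

Both levels are run on one set of geometries, from B3LYP-D3(BJ)/def2-SVP; each reaction energy is taken between the reactant and the product, each at its lowest located minimum; electronic energies in the gas phase are used throughout. The reaction energy of this step is -43.5 kcal/mol at B3LYP-D3(BJ)/def2-SVP, -50.9 kcal/mol at ωB97M-V/def2-TZVP: the reaction energy shifts by -7.4 kcal/mol. In this class, with 99 steps counted, the median shift is -8.9 kcal/mol, with eight of ten between -9.8 kcal/mol and -7.5 kcal/mol; this step, one of those counted, lies over that span. For a further step of this class, its reaction energy at B3LYP-D3(BJ)/def2-SVP less 8.9 kcal/mol stands for the one at ωB97M-V/def2-TZVP, usually to within 1.4 kcal/mol, that span's farthest reach from its median; the margin is on the shift between the two levels alone, not on how accurate either level is. This step by the rule: -43.5 kcal/mol less 8.9 kcal/mol comes to -52.4 kcal/mol; the value computed at ωB97M-V/def2-TZVP is -50.9 kcal/mol; the difference, 1.5 kcal/mol, is outside the margin.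

How often such an estimate holds was counted on some computed cases of the class; for further cases it may hold less often.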